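The bonds to be made and broken in `Clc1ccc([N:7]=[N+:5]=[N-:8])cc1.N#C[C:2](C#N)=[CH2:1]>>N#C[C:2]1(C#N)[N:7](c2ccc(Cl)cc2)[N:5]=[N:8][CH2:1]1` lie between the two ends of an azide chain and the two carbons of an alkene. One molecule is an aryl azide: a benzene ring carries chlorine at one carbon and, para to it, the chain N7, N5, N8. N7 is the nitrogen bonded to the ring and carries no formal charge, N5 in the middle bears the formal positive charge, and N8 at the end of the chain bears the formal negative charge. The other molecule is an alkene with the double bond C2-C1. C2 carries two cyano groups, and C1 is a methylene end with two hydrogens. The new bond N7-C2 forms between the azide nitrogen that bears the aryl group and the alkene carbon that bears the cyano groups. The new bond N8-C1 forms between the end of the chain and the methylene end. No bond breaks outright: N7-N5 drops to a single bond, and C2-C1 drops to a single bond. The product holds a new ring of five atoms, with a double bond between N5 and N8 and with no formal charge on any of its nitrogens.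

We have computed 31 reactions of this reaction's class ourselves and counted them into a card (the numbers of one class's reactions, counted together); as drawn, each of them is a 1,3-dipolar cycloaddition of an azide to an alkene; they all pair an azide with 1,1-dicyanoethene or a 1,1-disubstituted alkene; where a reaction has more than one path, the card counts the one that bonds the substituted carbon of the alkene to the substituted nitrogen of the azide. Energies are electronic energies at ωB97M-V/def2-TZVP//B3LYP-D3(BJ)/def2-SVP in the gas phase; a barrier counts from the separated molecules. The card's barriers have a median of 17.8 kcal/mol; eight of ten lie between 16.0 kcal/mol and 20.4 kcal/mol. As an estimate for a member left out, the median of the others has a mean absolute error of 1.3 kcal/mol; for 77% of the members it lies within two kcal/mol. The estimate for this reaction is 17.7 kcal/mol: the median of the members beside it. Computed, this reaction's barrier comes to 17.9 kcal/mol. Against the card's middle eight tenths this barrier lies inside the span. The estimate is 0.2 kcal/mol too low; this miss is smaller than the card's mean error, 1.3 kcal/mol. At the saddle point, for N7-C2 the card's middle eight tenths run from 2.17 Å to 2.32 Å, the card's estimate is 2.20 Å, the calculated length 2.33 Å; for N8-C1 the card's middle eight tenths run from 1.88 Å to 2.10 Å, the card's estimate is 2.02 Å, the calculated length 1.88 Å. N7-C2 is the longer of the two forming bonds in the card's estimate and in the calculation alike.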